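The alkene `CC[C:9](C(=O)OC)=[CH2:1]` carries an ethyl group and a methyl ester group on C9, while C1 is a methylene end. The six-membered ring `[cH:4]1[cH:5][n:3][n:7][cH:11][n:2]1` holds three nitrogen atoms. C5 stands next to N3 and C4, C11 stands between N7 and N2, and each of these two carbons bears one hydrogen. The step as drawn is `[cH:4]1[cH:5][n:3][n:7][cH:11][n:2]1.CC[C:9](C(=O)OC)=[CH2:1]>>CC[C@:9]1(C(=O)OC)[C@@H:11]2[N:7]=[N:3][C@@H:5]([CH:4]=[N:2]2)[CH2:1]1`. Two bonds form, joining C5 to C1 and C11 to C9. C1-C9 drops to a single bond, and N3-N7 and C4-N2 rise to double bonds. The product is a bicycle with C5 and C11 as bridgeheads, linked by three two-atom bridges: N3-N7, C4-N2 and C1-C9. The step drawn here, read from left to right, is a Diels-Alder reaction of an azine with an alkene.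

The forecaster judged both partners electron-poor and reasoned that neither frontier pairing would be strong. The barrier should therefore exceed that of a well-matched pair. The forecaster reasoned that C9 would become a quaternary centre bearing both the ethyl and the ester group, so that bringing C11 close to it would cost more than bringing C5 to C1. From this the forecaster expected C5-C1 to change before C11-C9. For so poorly matched a pair it expected a central transition state with both bonds partly formed. One continuous passage with no intermediate was expected, which would make a path of a single stage.

Unless something else is named, an energy here is an electronic energy at B3LYP-D3(BJ)/def2-SVP in the gas phase and a barrier is counted from the complex of the two partners. Bond orders are Wiberg bond orders in the IAO basis. Along the path the atoms to watch are C5 with C1 and C11 with C9. Once 23% of the stretch of the path in which the bonds change lies behind, the electronic energy at B3LYP-D3(BJ)/def2-SVP in the gas phase has come to 15.5 kcal/mol above the complex of the two partners; C5-C1 measures 2.37 Å (bond order 0.14), C11-C9 measures 2.51 Å (0.10).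

Where does the transition state lie? The transition state comes at 52% of the stretch of the path in which the bonds change. The blind forecast that the transition state would be central holds: judged by how far the bond changes have come at the transition state, 43% on average (under 40% early, over 60% late), the transition state is central; the per cent of the stretch says where it lies on the way, which is another measure.

The height of this saddle point comes next. The calculation gives a 24.1 kcal/mol barrier at ωB97M-V/def2-TZVP//B3LYP-D3(BJ)/def2-SVP in the gas phase, in electronic energy, above the complex of the two partners. The path itself has a 22.5 kcal/mol barrier at B3LYP-D3(BJ)/def2-SVP in the gas phase, in electronic energy, above the complex of the two partners. The blind forecast of 25.0 kcal/mol for the barrier in electronic energy above the complex of the two partners at B3LYP-D3(BJ)/def2-SVP in the gas phase came out 2.5 kcal/mol too high.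

Do C5-C1 and C11-C9 change together or one after the other? C5-C1 reaches half of its change at 53% of the stretch of the path in which the bonds change, and C11-C9 reaches half of its change at 63% of that stretch. The blind forecast that C5-C1 would change before C11-C9 along the path has the numbers leaning in its favour: they put C5-C1 ahead, though not by enough on every measure for a firm call. On the course of the whole path, the forecast that the path would run in one stage holds: the path has a single stage.

Again for C5-C1 and C11-C9, once 97% of the stretch of the path in which the bonds change lies behind, the electronic energy at B3LYP-D3(BJ)/def2-SVP in the gas phase has come to 1.3 kcal/mol above the complex of the two partners; C5-C1 measures 1.60 Å (bond order 0.92), C11-C9 measures 1.76 Å (0.81). At 97% of that stretch the path is not yet at its end: the energy there lies 7.2 kcal/mol above the minimum at the product end of the path. The step has a -5.9 kcal/mol reaction energy at B3LYP-D3(BJ)/def2-SVP in the gas phase, in electronic energy, between the minima at the two ends of the path. This step's reaction energy is better taken from ωB97M-V/def2-TZVP, which on the same geometries gives -12.6 kcal/mol.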